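`COc1cccc([C:3]#[CH:7])c1.C[S:4][OH:5]`

Three bonds concern me. C3-H5 has to form, C7-S4 has to form, and O5-H5 has to break. I write the step down so that I can read it: `COc1cccc([C:3]#[CH:7])c1.C[S:4][OH:5]>>COc1cccc(/[CH:3]=[CH:7]/[S@@:4](C)=[O:5])c1`. The step drawn here, read from left to right, is a syn addition of a sulfenic acid to an alkyne over five centres, giving the vinyl sulfoxide.

I take the left side atom by atom. C3 carries the aromatic ring and shares a triple bond with C7. C7 is the terminal carbon and holds its own hydrogen. The ring also carries a methoxy group, meta to C3. In the other reactant, S4 holds a methyl group and O5, and O5 holds H5.

Now the right side. The former H5 sits on C3. S4 sits on C7. O5 has given up H5 and is drawn with a double bond to sulfur. C3 and C7 are joined by a double bond there. The methyl group stays on S4, and the ring and its methoxy group stay as they were. The five centres are C3, C7, S4, O5 and H5. The drawing has told me what it can. Now I turn to the path.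

I fix the terms. Unless the sentence names something else, read every energy as electronic energy at B3LYP-D3(BJ)/def2-SVP in the gas phase and every barrier as measured from the complex of the two partners. And by bond order is meant the Wiberg bond order in the IAO basis.

I look at H5 and at S4. Once 25% of the stretch of the path in which the bonds change lies behind, the electronic energy at B3LYP-D3(BJ)/def2-SVP in the gas phase has come to 15.8 kcal/mol above the complex of the two partners; C3-H5 measures 1.80 Å (bond order 0.11), C7-S4 measures 2.60 Å (0.16), O5-H5 measures 1.01 Å (0.75).

Where does the transition state lie? The transition state lies at 47% of the stretch of the path in which the bonds change. Judged by how far the bond changes have come, the transition state is early. How high is the barrier? The calculation gives a barrier of 20.5 kcal/mol at B3LYP-D3(BJ)/def2-SVP in the gas phase, in electronic energy, above the complex of the two partners. Beside it stands a barrier of 22.2 kcal/mol at ωB97M-V/def2-TZVP//B3LYP-D3(BJ)/def2-SVP in the gas phase, in electronic energy, above the complex of the two partners.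

H5 is the atom shared by two of my bonds. Do O5-H5 and C3-H5 change together, or one after the other? Along the path O5-H5 and C3-H5 change together. O5-H5 and C3-H5 are about equally far along at the transition state. That leaves C7-S4. When is C7-S4 half changed? C7-S4 is half changed at 48% of the stretch of the path in which the bonds change. Along the path the bonds change in one stage.

I return to C3-H5, C7-S4 and O5-H5. Once 98% of the stretch of the path in which the bonds change lies behind, the electronic energy at B3LYP-D3(BJ)/def2-SVP in the gas phase has come to 6.2 kcal/mol below the complex of the two partners; C3-H5 measures 1.10 Å (bond order 0.86), C7-S4 measures 1.87 Å (0.84), O5-H5 measures 1.88 Å (0.06).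

The path goes on beyond the point at 98% of that stretch: the energy there is still 9.1 kcal/mol above the minimum at the product end of the path. In the calculation the step has a reaction energy of -15.3 kcal/mol at B3LYP-D3(BJ)/def2-SVP in the gas phase, in electronic energy, between the minima at the two ends of the path. The def2-SVP basis is too small for the bonds of oxidised sulfur. This step's reaction energy is better taken from ωB97M-V/def2-TZVP, which on the same geometries gives -23.9 kcal/mol.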